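`CC(=O)/[CH:5]=[N+:8](/C)[O-:7].C[Se][CH:4]=[CH2:9]`

Two bonds have to be made: C5-C4 forms between the carbon of the nitrone unit and the selenium-bearing carbon of the alkene, and O7-C9 forms between the oxide oxygen and the methylene end. As drawn, C5-N8 drops to a single bond and C4-C9 drops to a single bond as well. The starting molecules are `CC(=O)/[CH:5]=[N+:8](/C)[O-:7]`, in which C5 carries an acetyl group and N8 a methyl group, and `C[Se][CH:4]=[CH2:9]`, in which C4 carries the methylselanyl group. The product `C[Se][C@H:4]1[C@@H:5](C(C)=O)[N:8](C)[O:7][CH2:9]1` is a saturated heterocycle of five members in which the acetyl and methylselanyl groups stand on neighbouring carbons. At the saddle point the reacting atoms C4, C5, N8, O7 and C9 form a ring of five atoms, and the approach is exo with the nitrone s-trans. The saddle point and the minima on both sides were optimised at B3LYP-D3(BJ)/def2-SVP in the gas phase; each other level enters as a single point on those structures.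

How high is the barrier of this cycloaddition, and by how much does the number differ when another level evaluates the same structures? A convention comes before any number: energies are given in electronic energy at B3LYP-D3(BJ)/def2-SVP in the gas phase, unless something else is named, and a barrier is counted from the separated molecules.

The shifts are taken by level name, beginning with the one that keeps the same hybrid. For this level the calculation finds that going from B3LYP-D3(BJ)/def2-SVP to B3LYP/6-31G(d)//B3LYP-D3(BJ)/def2-SVP, in electronic energy in the gas phase, raises the barrier, counted from the separated molecules, by 10.0 kcal/mol (this shift includes the effect of dropping the dispersion correction). With the next functional and the same split-valence basis, going from B3LYP-D3(BJ)/def2-SVP to M06-2X/6-31G(d)//B3LYP-D3(BJ)/def2-SVP, in electronic energy in the gas phase, moves the barrier, counted from the separated molecules, by 0.9 kcal/mol, which counts as about the same. With the triple-zeta basis, going from B3LYP-D3(BJ)/def2-SVP to M06-2X/def2-TZVP//B3LYP-D3(BJ)/def2-SVP, in electronic energy in the gas phase, raises the barrier, counted from the separated molecules, by 6.1 kcal/mol. For the remaining level, going from B3LYP-D3(BJ)/def2-SVP to ωB97M-V/def2-TZVP//B3LYP-D3(BJ)/def2-SVP, in electronic energy in the gas phase, raises the barrier, counted from the separated molecules, by 5.2 kcal/mol.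

The barriers themselves come in the same order. The geometry's own level yields a 9.8 kcal/mol barrier in electronic energy above the separated molecules at B3LYP-D3(BJ)/def2-SVP in the gas phase. The single points then give a 19.8 kcal/mol barrier in electronic energy above the separated molecules at B3LYP/6-31G(d)//B3LYP-D3(BJ)/def2-SVP in the gas phase. Next comes a 10.8 kcal/mol barrier in electronic energy above the separated molecules at M06-2X/6-31G(d)//B3LYP-D3(BJ)/def2-SVP in the gas phase. The same saddle point carries a 15.9 kcal/mol barrier in electronic energy above the separated molecules at M06-2X/def2-TZVP//B3LYP-D3(BJ)/def2-SVP in the gas phase. The series closes with a 15.1 kcal/mol barrier in electronic energy above the separated molecules at ωB97M-V/def2-TZVP//B3LYP-D3(BJ)/def2-SVP in the gas phase.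

What does ring closure release at each level? The optimisation level has a -25.3 kcal/mol reaction energy in electronic energy between the separate, relaxed molecules of the two sides at B3LYP-D3(BJ)/def2-SVP in the gas phase. The computed single points provide a -17.9 kcal/mol reaction energy in electronic energy between the separate, relaxed molecules of the two sides at B3LYP/6-31G(d)//B3LYP-D3(BJ)/def2-SVP in the gas phase. Then stands a -36.3 kcal/mol reaction energy in electronic energy between the separate, relaxed molecules of the two sides at M06-2X/6-31G(d)//B3LYP-D3(BJ)/def2-SVP in the gas phase. The following entry is a -29.0 kcal/mol reaction energy in electronic energy between the separate, relaxed molecules of the two sides at M06-2X/def2-TZVP//B3LYP-D3(BJ)/def2-SVP in the gas phase. The final value is a -30.9 kcal/mol reaction energy in electronic energy between the separate, relaxed molecules of the two sides at ωB97M-V/def2-TZVP//B3LYP-D3(BJ)/def2-SVP in the gas phase.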